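Let us start with what stands on the board. One partner is the aldehyde `C[CH:5]=[O:6]`: C5 carries a methyl group and a hydrogen and is doubly bonded to O6. The other is `C=[C:8]=[N:3]N`: C8 is the middle carbon of a cumulated chain, with a methylene end on one side and N3 on the other, and N3 bears an amino group. The product is `C=[C:8]1[O:6][CH:5](C)[N:3]1N`, a ring of four atoms in which O6 and N3 sit across from each other, joined through C5 and through C8. The methylene end stays outside the ring, still doubly bonded to C8.

So two bonds are new. C5-N3 forms, and O6-C8 forms. C5-O6 drops to a single bond, and so does N3-C8.

What would one expect from these drawings alone? The forecaster reasoned that the lone pair on N3 should be made more available by the attached amino group. It reasoned that C5 would be the electrophilic end of the carbonyl group, and that O6 would be only a weak nucleophile. The forecaster concluded that the attack of N3 on C5 should come first, and that the charge building on O6 would then be caught by C8. The forecaster thought that the charged ends would already stand placed to collapse, so that no separate minimum should appear between the two bond formations. For the height, the forecaster argued that giving up the carbonyl pi bond and bending the cumulene would cost energy, and that the good donor on nitrogen and the two new sigma bonds would pay part of it back. To the forecaster, the four-membered ring of the product would keep the transition state from coming early, and it guessed a central one.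

Now we walk the path, and we need two conventions. On the energies, what follows is electronic energy at B3LYP-D3(BJ)/def2-SVP in the gas phase wherever nothing else is named, with each barrier counted from the complex of the two partners. On the bonds, charges are IAO charges and bond orders are Wiberg bond orders in the IAO basis.

We look at the two new contacts near the reactant end of the stretch: 1% into the stretch of the path in which the bonds change, the electronic energy at B3LYP-D3(BJ)/def2-SVP in the gas phase stands at 9.8 kcal/mol above the complex of the two partners; C5-N3 is 2.26 Å long (bond order 0.10), O6-C8 is 2.76 Å long (0.00).

Next we go beyond the top and look at the same two distances again, with an eye on the oxygen side: 75% into that stretch the energy stands at 37.9 kcal/mol; C5-N3 is 1.49 Å long (bond order 0.87), O6-C8 is 1.85 Å long (0.51).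

On the sequence of the two bonds: the blind forecast that C5-N3 would change before O6-C8 along the path holds: along the path O6-C8 lags behind C5-N3. On the number of stages: the forecast that the path would run in one stage holds: along the path the bonds change in one stage.

Where does the top of the path lie? On that question, the forecast that the transition state would be central holds: judged by how far the bond changes have come, the transition state is central.

How high is it? For the summit the calculation gives a 40.6 kcal/mol barrier in electronic energy above the complex of the two partners at B3LYP-D3(BJ)/def2-SVP in the gas phase. On the same geometries the calculation gives a 40.3 kcal/mol barrier in electronic energy above the complex of the two partners at ωB97M-V/def2-TZVP//B3LYP-D3(BJ)/def2-SVP in the gas phase. As for the height, the blind forecast of 27.0 kcal/mol for the barrier in electronic energy above the complex of the two partners at B3LYP-D3(BJ)/def2-SVP in the gas phase came out 13.6 kcal/mol too low.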